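`[Cl:3][C:7][Cl:8].CC(C)([N+](=O)[O-])[C:5]#[CH:1]`

Two chlorine atoms, Cl3 and Cl8, sit on C7, the reacting carbon of the carbene `[Cl:3][C:7][Cl:8]`, and C7 carries no other substituent. In the alkyne `CC(C)([N+](=O)[O-])[C:5]#[CH:1]`, C1 at one end of the triple bond bears a hydrogen atom. C5 at the other end bears a saturated carbon that holds two methyl groups and a nitro group. The product side is the single molecule `CC(C)([N+](=O)[O-])[C:5]1=[CH:1][C@:7]1([Cl:3])[Cl:8]`. As drawn, from left to right, this step is an addition of a singlet carbene to an alkyne (a cyclopropene forms).

Every atom of the two reactants appears in this one product. Two new bonds stand on the product side, C7-C1 and C7-C5, and both end at the carbene carbon. No drawn connection between atoms is gone. C1-C5, a triple bond in the alkyne, is drawn as a double bond in the product. C7 has two neighbours in the carbene and four in the product: Cl3, Cl8, C1 and C5. C1 and C5 each have two neighbours in the alkyne and three in the product. The drawn product has a three-membered ring, and its double bond lies inside that ring.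

Electronic energies in the gas phase are used throughout; reaction energies are differences between the separate, relaxed molecules of the two sides; the geometries come from B3LYP-D3(BJ)/def2-SVP and stay the same at both levels. This step's reaction energy reads -71.5 kcal/mol at M06-2X/def2-TZVP and -68.8 kcal/mol at ωB97M-V/def2-TZVP: a shift of +2.7 kcal/mol. Within the class, over 239 counted steps, shifts run from +1.9 kcal/mol to +3.4 kcal/mol in eight cases of ten, with a median of +2.7 kcal/mol; among those counted, this step lies inside that span. For a further step of this class, add 2.7 kcal/mol to the value at M06-2X/def2-TZVP, and the result estimates that step's reaction energy at ωB97M-V/def2-TZVP, give or take 0.8 kcal/mol, that span's farthest reach from its median; what the margin covers is the shift's spread among the counted steps, not the error of either level. On this step -71.5 kcal/mol plus 2.7 kcal/mol gives -68.8 kcal/mol, which is the value computed at ωB97M-V/def2-TZVP to the tenth.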